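Notes to self on `C/[C:3](=[N:2]\c1ccco1)[O:7][c:9]1ccccc1>>C[C:3]([N:2](c1ccco1)[c:9]1ccccc1)=[O:7]`: C9-N2 forms and C9-O7 breaks. That is the whole drawn change in sigma bonds: C9 is the phenyl ring carbon, and it leaves O7 for N2. In the same step C3-N2 drops to a single bond and O7-C3 rises to a double bond. The methyl group stays on C3 and the furan ring stays on N2, so the product has a carbonyl at C3 and a nitrogen carrying three carbon groups.

As drawn, from left to right, this step is a Chapman rearrangement.

The saddle point and the minima on both sides were optimised at B3LYP-D3(BJ)/def2-SVP in the gas phase, and every other level here is a single point on those geometries. Three things are open. How high is the barrier for this shift of the phenyl ring? How far does that number differ from level to level? What energy separates the two sides?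

Barriers are counted from the reactant at its lowest located minimum; unless something else is named they are given in electronic energy, in the gas phase, at B3LYP-D3(BJ)/def2-SVP.

Shifts come first. Start with the level that keeps the basis set of the optimisation: going from B3LYP-D3(BJ)/def2-SVP to B3LYP/def2-SVP//B3LYP-D3(BJ)/def2-SVP, in electronic energy in the gas phase, moves the barrier, counted from the reactant at its lowest located minimum, by 0.7 kcal/mol, which counts as about the same. Next, keep the functional of the optimisation and change the basis set: going from B3LYP-D3(BJ)/def2-SVP to B3LYP-D3(BJ)/def2-TZVP//B3LYP-D3(BJ)/def2-SVP, in electronic energy in the gas phase, lowers the barrier, counted from the reactant at its lowest located minimum, by 1.7 kcal/mol. Now a different functional on that new basis set: going from B3LYP-D3(BJ)/def2-SVP to M06-2X/def2-TZVP//B3LYP-D3(BJ)/def2-SVP, in electronic energy in the gas phase, raises the barrier, counted from the reactant at its lowest located minimum, by 3.6 kcal/mol. The final level uses that basis set as well: going from B3LYP-D3(BJ)/def2-SVP to ωB97M-V/def2-TZVP//B3LYP-D3(BJ)/def2-SVP, in electronic energy in the gas phase, moves the barrier, counted from the reactant at its lowest located minimum, by 0.3 kcal/mol, which counts as about the same.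

Now the barriers themselves, with the geometry's own level at the head and the others in the same order: the barrier in electronic energy above the reactant at its lowest located minimum in the gas phase, always with the saddle point and the minima on both sides as optimised at B3LYP-D3(BJ)/def2-SVP, comes to 44.5 kcal/mol at B3LYP-D3(BJ)/def2-SVP, 45.1 kcal/mol at B3LYP/def2-SVP, 42.8 kcal/mol at B3LYP-D3(BJ)/def2-TZVP, 48.1 kcal/mol at M06-2X/def2-TZVP and 44.2 kcal/mol at ωB97M-V/def2-TZVP.

Last, the two sides of the step, reactant and product, each taken as its own relaxed molecule. The geometry's own level has a reaction energy of -14.1 kcal/mol in electronic energy between the separate, relaxed molecules of the two sides at B3LYP-D3(BJ)/def2-SVP in the gas phase. In the same order as above, the next entry is a reaction energy of -11.3 kcal/mol in electronic energy between the separate, relaxed molecules of the two sides at B3LYP/def2-SVP//B3LYP-D3(BJ)/def2-SVP in the gas phase. Changing the basis set brings a reaction energy of -13.5 kcal/mol in electronic energy between the separate, relaxed molecules of the two sides at B3LYP-D3(BJ)/def2-TZVP//B3LYP-D3(BJ)/def2-SVP in the gas phase. For the remaining two levels the calculation has a reaction energy of -13.3 kcal/mol in electronic energy between the separate, relaxed molecules of the two sides at M06-2X/def2-TZVP//B3LYP-D3(BJ)/def2-SVP in the gas phase and a reaction energy of -15.4 kcal/mol in electronic energy between the separate, relaxed molecules of the two sides at ωB97M-V/def2-TZVP//B3LYP-D3(BJ)/def2-SVP in the gas phase.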